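`CC(C)/[CH:7]=[S+:9]/[O-:1].C[CH:3]=[CH2:6]>>CC(C)[C@H:7]1[S:9][O:1][CH2:6][C@@H:3]1C`

`CC(C)/[CH:7]=[S+:9]/[O-:1].NC(=O)[CH:3]=[CH2:6]>>CC(C)[C@H:7]1[S:9][O:1][CH2:6][C@@H:3]1C(N)=O`

Read from left to right, both reactions drawn here are of one class: each is a 1,3-dipolar cycloaddition of a sulfine (a thiocarbonyl oxide) to an alkene.

One group separates the two drawings: the alkene of the methyl member carries a methyl group on C3, and the alkene of the carbamoyl member carries a carbamoyl group on that same atom. Everything else is shared. The sulfine in both reactions is the chain C7, S9, O1. C7 bears one hydrogen and an isopropyl group and is doubly bonded to S9, which has the formal positive charge, while O1 has the formal negative charge. The alkene is propene in the methyl member and acrylamide in the carbamoyl member, and its double bond runs from C3 to the methylene end, C6. In both reactions two new bonds form: C7-C3 closes at the carbon end of the sulfine, and O1-C6 closes at its oxygen end. C7-S9 drops to a single bond, and so does C3-C6. The changed group therefore sits directly on an atom that takes on a new bond. Each product is a saturated five-membered ring of C7, S9, O1, C6 and C3, with the isopropyl group on C7 and the member's own group on C3.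

Two barriers that lie 1.0 kcal/mol or less apart count as too close to call; the two barriers have one kind of zero: the separated molecules; one set of geometries, from B3LYP-D3(BJ)/def2-SVP, serves both levels; electronic energy and the gas phase hold for every barrier here.

At B3LYP-D3(BJ)/def2-SVP, the methyl member has a barrier of 11.6 kcal/mol and the carbamoyl member one of 5.2 kcal/mol; between the two lies a gap of 6.4 kcal/mol, the carbamoyl member being the lower.

The methyl member comes to a barrier of 19.9 kcal/mol at B3LYP-D3(BJ)/def2-TZVP, the carbamoyl member to one of 14.6 kcal/mol: the carbamoyl member has the lower one, by 5.3 kcal/mol.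

Set against B3LYP-D3(BJ)/def2-SVP, B3LYP-D3(BJ)/def2-TZVP moves the methyl member's barrier by +8.3 kcal/mol and the carbamoyl member's by +9.4 kcal/mol; with its sign, as the carbamoyl member's barrier less the methyl member's, the gap reads -6.4 kcal/mol and then -5.3 kcal/mol: a move of 1.1 kcal/mol.

Across 436 counted pairs of 356 reactions in this class, by size, the median move is 9.1 kcal/mol for a barrier and 0.9 kcal/mol for a gap, and eight gaps of ten move by 1.5 kcal/mol or less; where the gap is called at B3LYP-D3(BJ)/def2-SVP, in 297 pairs, the order holds at B3LYP-D3(BJ)/def2-TZVP in 243, turns in none and is too close to call in 54; the count holds this pair too.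

Turning to a further pair of the class, the gap at B3LYP-D3(BJ)/def2-TZVP is usually found within 1.5 kcal/mol of the gap at B3LYP-D3(BJ)/def2-SVP; the barriers themselves move at least twice as far: 9.1 kcal/mol in the median against 0.9 kcal/mol; none of these numbers says how accurate either level is.

This pair's own move of the gap, 1.1 kcal/mol, lies within the 1.5 kcal/mol of eight in ten; and the order stands: the lower barrier is the carbamoyl member's at B3LYP-D3(BJ)/def2-SVP and at B3LYP-D3(BJ)/def2-TZVP.

How often such an estimate holds was counted on some computed cases of the class; for further cases it may hold less often.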